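Look at the groups around the reacting atoms, as this reaction draws them: `CCC/[CH:2]=[CH:1]/[CH2:9][B:7](C)C>>CCC[C@@H:2]([CH:1]=[CH2:9])[B:7](C)C`. As drawn, from left to right, this step is a 1,3-borotropic shift of an allylboron compound.

Start on the left, with `CCC/[CH:2]=[CH:1]/[CH2:9][B:7](C)C`. What sits on the boron? B7 carries two methyl groups and the methylene carbon C9, three carbons in all. What sits next to the boron? C9 bears two hydrogens and is joined to C1, and C1 is one end of the double bond between C1 and C2. Each of these two alkene carbons bears one hydrogen. C2 also carries the propyl chain, an unbranched chain of three carbons, and the drawing places C9 and that chain trans across the double bond. The molecule is open-chain and neutral, with a formal charge on no atom.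

Which bonds must change? Both sides show one molecule of the same composition, with no atom gained or lost, and the two methyl groups stay on B7 as drawn. On the left the boron is bonded to C9, and on the right it is bonded to C2, at the other end of the three-carbon unit C9, C1, C2. B7-C9 breaks and B7-C2 forms. Within that unit the double bond changes place: C9-C1 rises to a double bond, and C1-C2 drops to a single bond.

What is new in the product, `[CH2:9]=[CH:1][C@H:2](CCC)[B:7](C)C`? C2 now bears boron, hydrogen, the propyl chain and C1: four different groups, on a stereocentre whose configuration the drawing fixes. C9 is now a methylene end, the terminus of a terminal double bond.

Counted from the reactant at its lowest located minimum; in this class one molecule passes through the saddle point; all at B3LYP-D3(BJ)/def2-SVP, geometries and harmonic frequencies too, as an ideal gas at 298.15 K and 1 atm. From electronic to Gibbs free energy a barrier adds three changes: zero-point energy, thermal enthalpy, and entropy times minus the temperature. The barrier goes from 15.0 kcal/mol in electronic energy to 19.0 kcal/mol in free energy: by +4.0 kcal/mol. By itself the entropy term is +3.7 kcal/mol: on one molecule's way to the saddle point, translation and nearly all rotation stay as they were. 131 reactions counted for the class: a median correction of +2.8 kcal/mol, four in five between +1.4 kcal/mol and +4.1 kcal/mol; here it lies inside that range. A margin of 1.4 kcal/mol around the electronic barrier plus 2.8 kcal/mol took in at least four in five of these reactions: keep it for a further reaction. This reaction's own sum, 17.8 kcal/mol, misses the computed 19.0 kcal/mol by 1.2 kcal/mol: inside the margin.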